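`CC(C)O[C:3]([O:4][CH2:9][C:6]#[CH:5])=[CH2:1]`

C1-C5 forms in `CC(C)O[C:3]([O:4][CH2:9][C:6]#[CH:5])=[CH2:1]>>CC(C)O[C:3](=[O:4])[CH2:1][CH:5]=[C:6]=[CH2:9]`. O4-C9 breaks in the same step. The step drawn here, read from left to right, is a propargyl Claisen-type [3,3]-sigmatropic rearrangement to an allene. Take nothing on trust: go through the atoms one at a time.

On the left, C3 carries the isopropoxy group, O4 and a double bond to C1, and C1 is a methylene end. O4 is joined to C9, a methylene carbon, and C9 is joined to C6. C6 and C5 share a triple bond, and C5 is the terminal carbon with its one hydrogen. C1 and C5 share no bond on this side. Walk the chain C1, C3, O4, C9, C6, C5 and count: six atoms, with C1 and C5 at its two ends. These are the atoms of the ring that the reacting atoms form at the transition state.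

On the right, the isopropoxy group still stands on C3, which is now the carbon of an ester group. C3-O4 rises to a double bond and C1-C3 drops to a single bond. C9-C6 rises to a double bond, and the triple bond C6-C5 drops to a double bond, which gives the chain C5, C6, C9 its two adjacent double bonds. C9 is a methylene end on this side, and O4 has lost it.

That is all a drawing can tell. It holds no distances and no energies. For those, the level is B3LYP-D3(BJ)/def2-SVP in the gas phase and the energies are given in electronic energy, unless something else is named; a barrier is counted from the minimum at the reactant end of the path. Throughout, the bond orders are of Wiberg's kind, in the IAO basis.

Where along the way does the transition state lie? The transition state comes at 37% of the stretch of the path in which the bonds change. What share of their change in bond order have C1-C5 and O4-C9 made at that point? The two forming and breaking bonds have made 31% of their change in bond order at the transition state, on average: by that measure (under 40% early, over 60% late) it is early; where it lies on the way, in per cent of the stretch, is another measure. And how high is that transition state? The calculation gives an 18.6 kcal/mol barrier in electronic energy above the minimum at the reactant end of the path at B3LYP-D3(BJ)/def2-SVP in the gas phase. Right beside it stands a 23.0 kcal/mol barrier in electronic energy above the minimum at the reactant end of the path at ωB97M-V/def2-TZVP//B3LYP-D3(BJ)/def2-SVP in the gas phase.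

What do C1-C5 and O4-C9 look like further along? 51% into the stretch of the path in which the bonds change, the electronic energy at B3LYP-D3(BJ)/def2-SVP in the gas phase stands at 15.0 kcal/mol above the minimum at the reactant end of the path; C1-C5 is 2.07 Å long (bond order 0.53), O4-C9 is 1.80 Å long (0.43). How much bond order is left in O4-C9 further on, and how much has C1-C5 taken up? 97% into that stretch the energy stands at -22.6 kcal/mol; C1-C5 is 1.58 Å long (bond order 0.94), O4-C9 is 2.28 Å long (0.05).

Careful, though: the point at 97% of that stretch is not the path's end: its energy stands 21.7 kcal/mol above the minimum at the product end of the path. For the whole step, the calculation arrives at a -44.3 kcal/mol reaction energy in electronic energy between the minima at the two ends of the path at B3LYP-D3(BJ)/def2-SVP in the gas phase.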